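Do the two new bonds of this step keep pace with each other? Here is the reaction as drawn: `O=C1CC/[N+:5](=[CH:6]/c2ccc(Br)cc2)[N-:8]1.[CH2:4]=[O:3]>>O=C1CC[N:5]2[C@H:6](c3ccc(Br)cc3)[CH2:4][O:3][N:8]12`. Partner A is `O=C1CC/[N+:5](=[CH:6]/c2ccc(Br)cc2)[N-:8]1`, which bears N5, C6 and N8, and partner B is `[CH2:4]=[O:3]`, which bears O3 and C4. The step drawn here, read from left to right, is a 1,3-dipolar cycloaddition of an azomethine imine to a carbonyl group. This way round is one of two ways in which these two partners could add; calculation alone does not settle which way such partners take in an experiment.

Read the left side with me. Partner A is built on a five-membered ring. Inside that ring N5 is drawn with a plus and N8 with a minus, and N8 stands next to the carbonyl group. C6 lies outside the ring, doubly bonded to N5, and it carries a bromophenyl group. Partner B is simply C4 doubly bonded to O3, with two hydrogens on C4.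

Now the right side. What has changed? C6 is bonded to C4 and N8 to O3, so C6-C4 forms and N8-O3 forms. C6-N5 drops to a single bond and C4-O3 drops to a single bond. The product is two five-membered rings fused along one edge. That leaves you with open questions. Does one of the new bonds get further than the other at the transition state? What does the passage cost, and where does it end?

Go to the saddle point. The optimised structure has a single imaginary frequency of 191i cm-1, with C6-C4 at 1.72 Å and N8-O3 at 2.11 Å at the transition state. And at the close of the path? There you find C6-C4 measuring 1.56 Å at the product end of the path and N8-O3 measuring 1.55 Å. What moves as the molecule crosses the saddle? Of the stretching of the two forming bonds in the imaginary mode, C6-C4 makes up 40%, and of the stretching of the two forming bonds in the imaginary mode, N8-O3 makes up 60%.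

Bond orders are Wiberg bond orders in the IAO basis, at B3LYP-D3(BJ)/def2-SVP. How far has each bond come? The saddle point has a C6-C4 bond order of 0.72 at the transition state and an N8-O3 bond order of 0.33. And the two drawn double bonds? Here you read a C6-N5 bond order of 1.07 and a C4-O3 bond order of 1.30. So back to our opening question: C6-C4 is further along than N8-O3 at the transition state. In numbers, C6-C4 stands at 76% of its change in bond order at the transition state, and N8-O3 stands at 40% of its change in bond order. On average the two forming bonds stand at 58% of their change in bond order, and the transition state is central.

What is the price of getting there? Unless something else is named, an energy here is a free energy (low modes after Grimme, 1 M) at ωB97M-V/def2-TZVP on geometries from B3LYP-D3(BJ)/def2-SVP in the gas phase and a barrier is counted from the complex of the two partners. The calculation gives a 32.2 kcal/mol barrier in free energy (low modes after Grimme, 1 M) above the complex of the two partners at ωB97M-V/def2-TZVP//B3LYP-D3(BJ)/def2-SVP in the gas phase.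

What does it take to bend each partner into shape? The electronic distortion energy of partner B at B3LYP-D3(BJ)/def2-SVP in the gas phase, 23.9 kcal/mol, is smaller than that of partner A, 36.0 kcal/mol. And what do the bent partners give back? The 36.0 kcal/mol of electronic energy to distort partner A, the 23.9 kcal/mol of electronic energy to distort partner B and the electronic interaction energy of -40.1 kcal/mol between them add up to the barrier of 19.8 kcal/mol in electronic energy above the separated molecules at B3LYP-D3(BJ)/def2-SVP in the gas phase.

Where does the step end? The path closes with a reaction energy that comes to 22.8 kcal/mol in free energy (low modes after Grimme, 1 M) between the minima at the two ends of the path at ωB97M-V/def2-TZVP//B3LYP-D3(BJ)/def2-SVP in the gas phase.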